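`C1CC12[CH:7]=[CH:1][CH:4]=[CH:2]2.COC[CH:6]=[O:5]>>COC[C@H:6]1[C@H:7]2C3(CC3)[C@H:2]([CH:4]=[CH:1]2)[O:5]1`

Which atom of the aldehyde group, the carbonyl carbon or the oxygen, turns more negative on the way up to the transition state?

The first molecule, `C1CC12[CH:7]=[CH:1][CH:4]=[CH:2]2`, is a five-membered ring with two conjugated double bonds, and its one saturated ring carbon is shared with a cyclopropane. The second, `COC[CH:6]=[O:5]`, is an aldehyde that carries a methoxymethyl group. In the product `COC[C@H:6]1[C@H:7]2C3(CC3)[C@H:2]([CH:4]=[CH:1]2)[O:5]1` the carbonyl group bridges the two ends of the diene. Two bonds form, C7-C6 and C2-O5, and no bond breaks outright. In the calculation, at the reactant end of the path the two partners lie side by side in one complex.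

In the order reactant end of the path, transition state, product end, the bonds that change have these Wiberg orders (IAO basis, at B3LYP-D3(BJ)/def2-SVP): C7-C6 0.01, 0.54, 0.95; C2-O5 0.00, 0.32, 0.91; C1-C4 1.15, 1.48, 1.90; C7-C1 1.75, 1.28, 1.01; C4-C2 1.75, 1.40, 1.00; C6-O5 1.91, 1.37, 0.95.

C7-C6 joins one diene end to the carbonyl carbon, and C2-O5 joins the other diene end to the carbonyl oxygen. Both diene ends sit next to the spiro carbon of the cyclopropane. For these two new bonds the calculation finds that among the bonds that form or break the one furthest along at the transition state is C7-C6, which forms, at 56% of its change in bond order; the one least far along is C2-O5, which forms, at 35%.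

In e, and in the order given above, the labelled atoms bear these IAO charges, at B3LYP-D3(BJ)/def2-SVP: C7 -0.17, -0.14, -0.13; C1 -0.15, -0.09, -0.14; C4 -0.16, -0.16, -0.17; C2 -0.16, 0.00, 0.08; C6 0.26, 0.13, 0.08; O5 -0.39, -0.49, -0.42.

C6 is the carbonyl carbon of the aldehyde, with the methoxymethyl group on one side and O5 on the other. The computed charges show that among the labelled atoms C6 has become more negative by 0.13 e on the way to the transition state, more than any other. C2 is the diene end that is bound to oxygen in the product, and its neighbours in the ring are C4 and the spiro carbon. On that side of the diene, the largest shift toward positive charge among the labelled atoms on the way to the transition state is C2's: 0.16 e. Across the six reacting atoms of the diene and the carbonyl group, by the transition state the larger part of the shift in charge on the labelled atoms has taken place. As for where these two carbons sit among the new bonds, C6 is an end of C7-C6, the bond that has come furthest; C2 is an end of C2-O5, the bond that has come least far.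

For bringing the spiro diene and the aldehyde to the point where the oxygen-bridged ring closes, the computed result is a barrier in electronic energy above the separated molecules at ωB97M-V/def2-TZVP//B3LYP-D3(BJ)/def2-SVP in the gas phase that comes to 22.6 kcal/mol.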